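I start with what is drawn. In `Br[C:9](=[CH2:7])[CH:2]=[O:6]` the bromine sits on C9. C9 carries the methylene end C7 by a double bond and the aldehyde carbon C2 by a single bond. C2 is doubly bonded to O6. So I have a chain of four atoms, C7, C9, C2, O6. The other molecule, `C1C[CH:8]=[CH:4]O1`, is a ring of five atoms. Its double bond is C4-C8, and C4 is bonded to the ring oxygen.

Now the product, `Br[C:9]1=[CH:2][O:6][C@H:8]2CCO[C@H:4]2[CH2:7]1`. C7-C4 forms. O6-C8 forms. C9-C2 rises to a double bond. C7-C9 drops to a single bond, and C2-O6 and C4-C8 drop to single bonds too. At the transition state the reacting atoms form a ring of six atoms, in the exo shape.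

How high is the barrier? And which number do I mean when I say that? I fix a convention before anything else: unless something else is named, an energy here is an electronic energy at ωB97M-V/def2-TZVP on geometries from B3LYP-D3(BJ)/def2-SVP in the gas phase, and a barrier is counted from the separated molecules.

The saddle point then stands behind a 24.0 kcal/mol barrier in electronic energy above the separated molecules at ωB97M-V/def2-TZVP//B3LYP-D3(BJ)/def2-SVP in the gas phase. That is the bare value.

I go on to the zero-point energy. Here going from electronic energy to electronic energy with zero-point energy at B3LYP-D3(BJ)/def2-SVP in the gas phase raises the barrier, counted from the separated molecules, by 1.6 kcal/mol. I note a 25.6 kcal/mol barrier in electronic energy with zero-point energy above the separated molecules at ωB97M-V/def2-TZVP//B3LYP-D3(BJ)/def2-SVP in the gas phase.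

Enthalpy comes next: going from electronic energy to enthalpy at B3LYP-D3(BJ)/def2-SVP in the gas phase moves the barrier, counted from the separated molecules, by 0.8 kcal/mol, which counts as about the same.

Now the free energy. What does it do to the number? In the harmonic treatment, going from electronic energy to free energy (harmonic, 1 atm) at B3LYP-D3(BJ)/def2-SVP in the gas phase raises the barrier, counted from the separated molecules, by 14.9 kcal/mol. The result is a 38.9 kcal/mol barrier in free energy (harmonic, 1 atm) above the separated molecules at ωB97M-V/def2-TZVP//B3LYP-D3(BJ)/def2-SVP in the gas phase.

Then the standard state. With it changed, I get a 37.0 kcal/mol barrier in free energy (harmonic, 1 M) above the separated molecules at ωB97M-V/def2-TZVP//B3LYP-D3(BJ)/def2-SVP in the gas phase.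

The soft vibrations remain. In the treatment after Grimme, the entropy of each vibration lies between that of a harmonic oscillator and that of a free rotor, closer to the rotor the softer the vibration is, while zero-point energy and enthalpy stay harmonic. With it, the same saddle point has a 39.3 kcal/mol barrier in free energy (low modes after Grimme, 1 atm) above the separated molecules at ωB97M-V/def2-TZVP//B3LYP-D3(BJ)/def2-SVP in the gas phase.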